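On seeing the structures, the forecaster thought of the role of the pyridone. The reaction as drawn is `CCS[C@](C)([N@H+:10](CCC(C)(C)C)[C@@H]1C(=O)C(=O)/C1=C\c1ccc(C#N)cc1)[O-:9].c1ccc[nH:4][c:7]1=[O:1]>>S(CC)[C@](C)([N:10](CCC(C)(C)C)[C@H]1/C(=C/c2ccc(cc2)C#N)C(C1=O)=O)[OH:9].[c:7]1([n:4]cccc1)[OH:1]`. On the left, N10 carries H10 and a formal positive charge, and O9 carries a formal negative charge. Both sit on one carbon, which also bears sulfur and a methyl group. N10 also bears a four-membered ring with two carbonyl groups and an exocyclic double bond to a carbon bearing a para-cyanophenyl ring. In the pyridone, N4 carries H4 and C7 carries O1 as a carbonyl oxygen. Two bonds form, O9-H4 and H10-O1, and two break, N10-H10 and N4-H4; O1-C7 becomes single. The drawing shows a proton relay via 2-pyridone which converts a zwitterionic tetrahedral adduct into the neutral form.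

The forecaster pictured the pyridone as a bifunctional shuttle. Its ring nitrogen would give H4 to O9 while O1 would take H10 from N10. The forecaster reasoned that nothing would screen the separated charges in the gas phase. Neutralising them should therefore be strongly downhill, even after paying for what the forecaster mistook for the less stable tautomer of the shuttle; in the gas phase the hydroxypyridine is in fact slightly more stable than the pyridone. The forecaster judged the ammonium a fairly strong acid because of the electron-poor ring on N10 and the neighbouring carbon bearing oxygen and sulfur. The alkoxide should be a very strong base. The forecaster concluded that acid and base were well matched. It reasoned that the protons would have little distance to cover. The electronic barrier should arise chiefly from reorganising the pyridone. Thermal and zero-point corrections for the two stretched bonds should lower the free energy barrier further.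

The forecaster turned next to the bonds that break. The alkoxide would be the most demanding base present, with the proton on the ring nitrogen polarised toward it. N4-H4 should therefore be noticeably stretched at the saddle point. N10-H10 should be only moderately stretched, since O1 would become a good acceptor only once N4 began to lose its proton.

These expectations can now be set beside the calculation, item by item. A neural network potential named OrbMol v2 supplied structures and energies. Throughout, gas-phase free energy (298 K, 1 atm, low modes after Grimme) is meant, measured from the starting minimum; at the reactant end the molecules lie together as one complex.

How large is the barrier? The computation gives a barrier of 2.2 kcal/mol. The blind guess of 3.0 kcal/mol for the barrier lies 0.8 kcal/mol over the calculated value. Beside it stands a -2.3 kcal/mol reaction energy, between the path's two minima, where the products stay together as one complex. At this level and between these minima, the step is less downhill than the forecaster expected. The barrier counts from a single arrangement and conformer of the partners, and a lower one may exist.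

The geometry of the saddle point comes next. Of the two bonds that form, O9-H4 at the saddle point, 1.15 Å, is shorter than H10-O1, 1.55 Å. The product has O9-H4 of length 0.99 Å at the end of the path and H10-O1 measuring 0.99 Å at the path's product end. Bonds can also be compared by their orders, and here GFN2-xTB gave the Wiberg bond orders. The transition state shows a bond order of 0.51 for O9-H4 at the saddle point and a bond order of 0.16 for H10-O1. Of the bonds that break, it has a bond order of 0.72 for N10-H10 and a bond order of 0.36 for N4-H4. For the ring carbon and its oxygen it has a bond order of 1.38 for O1-C7.

The lengths of the two breaking bonds remain. The reactant has N10-H10 of length 1.05 Å at the path's reactant end, and the optimised saddle point shows N10-H10 measuring 1.09 Å at the saddle point. The forecast of 1.13 Å for N10-H10 is 0.04 Å longer than the calculated value. In the pyridone, the reactant has N4-H4 of length 1.04 Å in the path's first minimum, and the saddle point has N4-H4 of length 1.36 Å in the transition structure. The guess of 1.25 Å for N4-H4 is 0.11 Å shorter than the calculated value. The potential mimics ωB97M-V in def2-TZVPD. One shift fitted to DFT on like steps lowered the energy of the saddle point by three tenths of a kcal/mol.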